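`O=[C:10]1[O:11][C@@H:6]2[CH:1]=[CH:5][C@@:3]1(F)[CH:9]=[C:2]2C(F)F>>O=[C:10]=[O:11].FC(F)[c:2]1[cH:6][cH:1][cH:5][c:3](F)[cH:9]1`

`O=[C:10]1[O:11][C@@H:6]2[CH:1]=[CH:5][C@@:3]1(F)[CH:9]=[CH:2]2>>O=[C:10]=[O:11].F[c:3]1[cH:5][cH:1][cH:6][cH:2][cH:9]1`

The two reactions shown share their class: either one, taken from left to right as drawn, is a retro-Diels-Alder loss of carbon dioxide from the bicyclic adduct of a 2-pyrone and an alkyne.

The difluoromethyl member and the hydrogen member share one skeleton of labelled atoms and one pair of breaking bonds. The left-hand side of each is a single bicyclic lactone: the bridgehead atoms C3, which bears fluorine, and C6 are joined by three two-atom bridges, namely C5 and C1, C9 and C2, and the lactone link of C10 and O11. The right-hand side of each is two molecules: carbon dioxide, which contains C10 and O11, and a fluorinated benzene ring of C1, C2, C3, C5, C6 and C9. Two bonds break, C3-C10 and C6-O11, and the right-hand side has no bond between atoms that are unbonded on the left. O11-C10 rises to a double bond. C3-C5, C3-C9, C1-C6 and C6-C2, drawn single on the left, gain double-bond character in the ring, whereas C5-C1 and C9-C2, drawn double on the left, become bonds of the benzene ring.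

The one changed group stands on C2, on both sides: a difluoromethyl group in the difluoromethyl member, a hydrogen atom in the hydrogen member. C2 is bonded to C6, an atom of the breaking C6-O11, and is an end of the ring bonds C6-C2 and C9-C2. In the benzene ring, C9 stands between C2 and the fluorine-bearing C3.

Right-hand side less left-hand side, taken between the separate, relaxed molecules of the two sides: that is either member's reaction energy; the structures of reactants and products were optimised once, in the gas phase, and both media use them; reaction energies are ranked with their signs, the more negative being the lower, and not ranked at 1.0 kcal/mol or less apart; the reaction energies compared are electronic ones, from the single level B3LYP-D3(BJ)/def2-SVP.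

The difluoromethyl member's reaction energy in the gas phase amounts to -52.2 kcal/mol, the hydrogen member's to -53.5 kcal/mol: a difference of 1.3 kcal/mol, and the hydrogen member lies lower.

The reaction energies in a conductor-like polarizable continuum model of toluene are -50.2 kcal/mol (the difluoromethyl member) and -51.6 kcal/mol (the hydrogen member): the hydrogen member is lower in reaction energy by 1.4 kcal/mol.

The hydrogen member's reaction energy less the difluoromethyl member's equals the energy of an exchange on paper, in which the hydrogen member's reaction runs forwards and the difluoromethyl member's backwards.

Putting the conductor-like model of toluene in place of the gas phase shifts the difluoromethyl member's reaction energy by +2.0 kcal/mol and the hydrogen member's by +1.9 kcal/mol; with its sign, the difference is -1.3 kcal/mol before and -1.4 kcal/mol after the change, 0.1 kcal/mol apart.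

For 326 pairs from 245 reactions of the class, one reaction energy shifts by 1.6 kcal/mol and a pair's difference by 0.1 kcal/mol (median sizes); in eight pairs out of ten the difference changes by 0.3 kcal/mol at most; a lower member is named in the gas phase in 247 pairs; in the conductor-like model of toluene that member stays lower in 239, gives way in none, and the call is too close in 8; this pair is part of that count.

If the pair is a new one of this class, take the difference in the conductor-like model of toluene to be its value in the gas phase: within 0.3 kcal/mol of that value eight times out of ten; the ranking is kept in 239 of 247 ranked pairs; single reaction energies are shifted at least twice as much, 1.6 kcal/mol against 0.1 kcal/mol in the median; the counts compare one setting with the other and give no verdict on the continuum model.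

Carried over unchanged, this pair's difference would be off by 0.1 kcal/mol, within the 0.3 kcal/mol allowed; the hydrogen member stays the lower member, in the gas phase and in the conductor-like model of toluene.

How often such an estimate holds was counted on some computed cases of the class; for further cases it may hold less often.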